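`C/[N:1]=[C:7](\C)[O:6][c:2]1ccc(C2CC2)cc1>>C[N:1]([C:7](C)=[O:6])[c:2]1ccc(C2CC2)cc1`

`C/[N:1]=[C:7](\C)[O:6][c:2]1ccccc1>>C[N:1]([C:7](C)=[O:6])[c:2]1ccccc1`

The pair shown is made of two reactions of a single class: from left to right as drawn, a Chapman rearrangement each time.

Both members work on the same four atoms: N1, C2, O6 and C7. On the left-hand side of each stands an aryl imidate: C2, a carbon of a benzene ring, is bonded to O6, O6 is bonded to C7, and C7 is double-bonded to N1. A methyl group sits on N1 and another on C7. On the right-hand side of each stands a tertiary amide: N1 is bonded to C2 and C7, and O6 is the carbonyl oxygen on C7. The right-hand side has the new C2-N1 bond, and the C2-O6 bond is gone. O6-C7 rises to a double bond, and C7-N1 drops to a single bond. The one changed group stands on the benzene ring, para to C2: the cyclopropyl member has a cyclopropyl ring there, joined through one of its carbons, and the hydrogen member has a hydrogen. On the left-hand side, that position lies across the ring from the carbon holding O6; on the right-hand side, across the ring from the carbon holding N1. On both sides, the group stands further off: two ring atoms separate it from C2 in either direction.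

What is compared throughout is the electronic reaction energy at B3LYP-D3(BJ)/def2-SVP; the same structures, those optimised in the gas phase, are used in both media; for both members the reaction energy is taken between the reactant and the product, each at its lowest located minimum, right-hand side less left-hand side; reaction energies are ranked with their signs, the more negative being the lower, and not ranked at 1.0 kcal/mol or less apart.

The cyclopropyl member has a reaction energy of -19.1 kcal/mol in the gas phase, the hydrogen member one of -21.3 kcal/mol; the hydrogen member's reaction energy is the lower of the two, by 2.2 kcal/mol.

In a conductor-like polarizable continuum model of acetonitrile, -21.2 kcal/mol is computed as the reaction energy of the cyclopropyl member, -22.7 kcal/mol as that of the hydrogen member; the difference comes to 1.5 kcal/mol, and the lower value belongs to the hydrogen member.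

Run the hydrogen member's reaction forwards and the cyclopropyl member's backwards, on paper: the energy of that exchange is the hydrogen member's reaction energy less the cyclopropyl member's.

The shifts from the gas phase to the conductor-like model of acetonitrile are -2.1 kcal/mol (the cyclopropyl member) and -1.4 kcal/mol (the hydrogen member); the difference was -2.2 kcal/mol and becomes -1.5 kcal/mol: a change of 0.7 kcal/mol.

In this class, where 178 pairs of 132 reactions are counted, a reaction energy shifts by 1.3 kcal/mol in the median, a difference by 0.3 kcal/mol (sizes only); eight in ten differences change by 0.9 kcal/mol at most; of 67 pairs with a lower member in the gas phase, that member is still the lower in the conductor-like model of acetonitrile in 47, the other one in 1, and the call is too close in 19; this pair was itself counted.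

Looking ahead to the next pair of this class, take the difference as it stands in the gas phase and use that value in the conductor-like model of acetonitrile: eight pairs out of ten stay within 0.9 kcal/mol; the ranking is kept in 47 of 67 ranked pairs; one reaction energy alone shifts by 1.3 kcal/mol in the median, at least double the 0.3 kcal/mol of a difference; what is measured is the change of medium, not the error of the continuum model.

Held against that rule, this pair's difference changes by 0.7 kcal/mol, within the rule's 0.9 kcal/mol; the hydrogen member stays the lower member, in the gas phase and in the conductor-like model of acetonitrile.

How often such an estimate holds was counted on some computed cases of the class; for further cases it may hold less often.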